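Before any number, what exactly is being asked? The reaction as drawn is `C[C:8]#[N+:7][CH-:10]/[C:1](C)=[C:6](/c1ccc(F)cc1)[CH3:9]>>C/[CH:8]=[N:7]/[CH:10]=[C:1](/C)[C:6](c1ccc(F)cc1)=[CH2:9]`. In the reactant, C8 carries a methyl group and is joined to N7 by a triple bond as drawn. N7 carries the positive charge and its other neighbour, C10, the negative one. C10 is bonded to C1, which holds a second methyl group and a double bond to C6. C6 bears a fluorophenyl ring and the methyl carbon C9, and H9 is one of the hydrogens on C9. Comparing the two sides, the H9-C9 bond breaks and the H9-C8 bond forms. The C9-C6 bond rises to a double bond, the C6-C1 bond drops to a single bond, the C1-C10 bond rises to a double bond, and the N7-C8 bond drops to a double bond.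

As drawn, from left to right, this step is a [1,6] shift of hydrogen from a methyl group, cis to the dipole on the far carbon of the vinyl group, to the nitrile carbon of a C-vinyl nitrile ylide, giving a 2-azatriene.

That much the drawing settles. What it leaves open is a set of plain questions. How high is the barrier for this step? Is that height a single figure, or does it move when the same structures are handed to another method? And what does a surrounding continuum do to it?

A barrier means nothing until its terms are fixed. Energies are given in electronic energy at ωB97M-V/def2-TZVP//B3LYP-D3(BJ)/def2-SVP in the gas phase and a barrier is counted from the reactant at its lowest located minimum, unless something else is named. On those terms, the saddle point stands at a 13.7 kcal/mol barrier in electronic energy above the reactant at its lowest located minimum at ωB97M-V/def2-TZVP//B3LYP-D3(BJ)/def2-SVP in the gas phase.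

Does that figure belong to the saddle point alone, or also to the method? Level after level on the same structures (the saddle point and the minima on both sides, from B3LYP-D3(BJ)/def2-SVP), the barrier in electronic energy above the reactant at its lowest located minimum in the gas phase reads 11.2 kcal/mol at B3LYP-D3(BJ)/def2-SVP, 12.4 kcal/mol at B3LYP-D3(BJ)/def2-TZVP, 14.3 kcal/mol at M06-2X/6-311+G(d,p), 15.0 kcal/mol at M06-2X/def2-TZVP and 13.7 kcal/mol at ωB97M-V/def2-TZVP.

A sceptic then wants each departure from the level of the geometry itself, taken one at a time. Set against B3LYP-D3(BJ)/def2-SVP, B3LYP-D3(BJ)/def2-TZVP//B3LYP-D3(BJ)/def2-SVP raises the barrier, counted from the reactant at its lowest located minimum, by 1.2 kcal/mol; both barriers are in electronic energy in the gas phase. Next, set against B3LYP-D3(BJ)/def2-SVP, M06-2X/6-311+G(d,p)//B3LYP-D3(BJ)/def2-SVP raises the barrier, counted from the reactant at its lowest located minimum, by 3.1 kcal/mol; both barriers are in electronic energy in the gas phase. The third comparison runs the same way: set against B3LYP-D3(BJ)/def2-SVP, M06-2X/def2-TZVP//B3LYP-D3(BJ)/def2-SVP raises the barrier, counted from the reactant at its lowest located minimum, by 3.8 kcal/mol; both barriers are in electronic energy in the gas phase.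

The surroundings remain to be tested, with two solvents and two continuum models for each. Going from the gas phase to a conductor-like polarizable continuum model of acetonitrile at B3LYP-D3(BJ)/def2-SVP, in electronic energy, moves the barrier, counted from the reactant at its lowest located minimum, by 0.9 kcal/mol: the two values count as about the same. With the other model of that solvent, going from the gas phase to the SMD (solvation model based on density) continuum model of acetonitrile at B3LYP-D3(BJ)/def2-SVP, in electronic energy, raises the barrier, counted from the reactant at its lowest located minimum, by 1.6 kcal/mol. The second solvent gets the same two treatments. Going from the gas phase to a conductor-like polarizable continuum model of toluene at B3LYP-D3(BJ)/def2-SVP, in electronic energy, moves the barrier, counted from the reactant at its lowest located minimum, by 0.5 kcal/mol: the two values count as about the same. Then, going from the gas phase to the SMD (solvation model based on density) continuum model of toluene at B3LYP-D3(BJ)/def2-SVP, in electronic energy, raises the barrier, counted from the reactant at its lowest located minimum, by 1.2 kcal/mol.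

Where does the step lead, once the saddle point is passed? The step has a -20.7 kcal/mol reaction energy in electronic energy between the minima at the two ends of the path at B3LYP-D3(BJ)/def2-SVP in the gas phase. It shows a -26.6 kcal/mol reaction energy in electronic energy between the minima at the two ends of the path at ωB97M-V/def2-TZVP//B3LYP-D3(BJ)/def2-SVP in the gas phase.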